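A forecaster working from the structures alone would see the bonds that change, the level and the medium, and would have none of the calculation's numbers. The step is drawn as `CC(=O)c1ccc([C:9](=[CH2:8])[CH2:3][Se@@:6](C)=[O:7])cc1>>CC(=O)c1ccc([C:9]([CH2:8][O:7][Se:6]C)=[CH2:3])cc1`. As drawn, from left to right, this step is a [2,3]-sigmatropic rearrangement of an allylic sulfoxide or selenoxide (the Mislow-Evans type). On the left, the selenium on C3 carries a methyl group and O7, while C9 carries the para-acetylphenyl ring and is double-bonded to the terminal carbon C8. Reading across the arrow, C8-O7 forms and C3-Se6 breaks. C9-C3 rises to a double bond, while C8-C9 and Se6-O7 each drop to a single bond.

The forecaster reasoned that the carbon-selenium bond was long and weak. It also reasoned that the selenium-oxygen bond was strongly polarized, and that both features should make the rearrangement easy. The aryl ring would stay conjugated on both sides of the arrow, so conjugation should neither help nor hinder much. The forecaster mistook the alkene for the nucleophile, a role that belongs to the selenoxide oxygen, and so thought that the para acetyl group would make the alkene a slightly poorer nucleophile toward the incoming oxygen, and that this should push the barrier up a little. It reasoned that the product should lie below the reactant, so the step should release energy. The forecaster inferred that such a step should have a transition state resembling the reactant. It pictured the carbon-selenium bond as moderately stretched and the carbon-oxygen bond as still long. The forecaster concluded that the transition state should be early, and it guessed a value for the barrier and a distance for each of the two bonds.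

The height of the barrier needs a convention: unless something else is named, an energy here is an electronic energy at ωB97M-V/def2-TZVP on geometries from B3LYP-D3(BJ)/def2-SVP in the gas phase and a barrier is counted from the reactant at its lowest located minimum. On the geometries optimised at B3LYP-D3(BJ)/def2-SVP, the saddle point's and those of the minima on both sides, the barrier in electronic energy above the reactant at its lowest located minimum in the gas phase comes to 10.5 kcal/mol at B3LYP-D3(BJ)/def2-SVP, 10.4 kcal/mol at B3LYP-D3(BJ)/6-31G(d), 14.6 kcal/mol at M06-2X/6-31G(d), 17.1 kcal/mol at M06-2X/def2-TZVP and 17.3 kcal/mol at ωB97M-V/def2-TZVP. The blind forecast of 14.0 kcal/mol for the barrier in electronic energy above the reactant at its lowest located minimum at ωB97M-V/def2-TZVP//B3LYP-D3(BJ)/def2-SVP in the gas phase proved 3.3 kcal/mol too low. For the overall change, the calculation gives a -13.7 kcal/mol reaction energy at ωB97M-V/def2-TZVP//B3LYP-D3(BJ)/def2-SVP in the gas phase, in electronic energy, between the reactant and the product, each at its lowest located minimum. The medium was varied as well. At B3LYP-D3(BJ)/def2-SVP, in electronic energy, the SMD (solvation model based on density) continuum model of acetonitrile in place of the gas phase raises the barrier, counted from the reactant at its lowest located minimum, by 1.7 kcal/mol. At B3LYP-D3(BJ)/def2-SVP, in electronic energy, the SMD (solvation model based on density) continuum model of toluene in place of the gas phase moves the barrier, counted from the reactant at its lowest located minimum, by 0.8 kcal/mol: the two values count as about the same.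

The geometry comes next. The reacting atoms form a ring of five atoms at the transition state, which has a single imaginary frequency of 283i cm-1. The path runs in one stage. Of the stretching of the two forming and breaking bonds in the imaginary mode, C8-O7 makes up 74%. For the new bond, the path offers C8-O7 measuring 1.42 Å at the product end of the path and C8-O7 measuring 2.08 Å at the transition state. The forecast of 2.25 Å for C8-O7 proved 0.17 Å too long. For the carbon-selenium bond, the path offers C3-Se6 measuring 2.03 Å at the reactant end of the path and C3-Se6 measuring 2.45 Å at the transition state. The forecast of 2.35 Å for C3-Se6 proved 0.10 Å too short, which counts as a hit.

There remains the question of how far the bonds have come. Bond orders are Wiberg bond orders in the IAO basis and charges are IAO charges, at B3LYP-D3(BJ)/def2-SVP. The two bonds named in the drawing carry a C8-O7 bond order of 0.35 at the transition state and a C3-Se6 bond order of 0.45. The remaining bonds of the ring carry a C9-C3 bond order of 1.35, a C8-C9 bond order of 1.45 and an Se6-O7 bond order of 1.17. C8-O7 has made 34% of its change in bond order, and C3-Se6 has made 44% of its change in bond order. The two forming and breaking bonds have made 39% of their change in bond order on average, with a synchronicity of 0.87 at the transition state. The blind forecast that the transition state would be early holds: the saddle point is early.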